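Start at the reactant end of the path, with every bond still as drawn: `CCC/[CH:2]=[S+:5]/[O-:3].CC(C)(C)[C:7]#[CH:6]>>CCC[C@H:2]1[S:5][O:3][C:7](C(C)(C)C)=[CH:6]1`. One molecule is `CCC/[CH:2]=[S+:5]/[O-:3]`: C2 carries a propyl chain and one hydrogen and is double-bonded to S5, which bears the positive charge, and S5 holds O3, which bears the negative charge. The other, `[CH:6]#[C:7]C(C)(C)C`, is a terminal alkyne: C6 carries the hydrogen, C7 carries the tert-butyl group, and a triple bond joins the two.

As drawn, from left to right, this step is a 1,3-dipolar cycloaddition of a sulfine (a thiocarbonyl oxide) to an alkyne.

Now read the product side, `CCC[C@@H:2]1[CH:6]=[C:7](C(C)(C)C)[O:3][S:5]1`. C2 and O3 are the two ends of the chain C2, S5, O3, and C6 and C7 are the two ends of the triple bond. C2 is bonded to C6 and O3 to C7, so two new bonds form, C2-C6 and O3-C7, and a five-membered ring closes, running C2, S5, O3, C7, C6. In that ring C2-S5 drops to a single bond, and C6-C7 drops from a triple to a double bond. S5 sits between C2 and O3 in the starting molecule and in the ring alike. S5 and O3 stay joined, C7 keeps the tert-butyl group, C2 keeps the propyl chain, and C6 keeps its hydrogen. The drawing leaves the rest open, and the path has to supply it.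

For the path, barriers are counted from the complex of the two partners; unless something else is named they are given in electronic energy, in the gas phase, at B3LYP-D3(BJ)/def2-SVP. For the bonds, bond orders are Wiberg bond orders in the IAO basis and charges are IAO charges.

Watch the pair C2 and C6 and the pair O3 and C7. At 26% of the stretch of the path in which the bonds change the electronic energy at B3LYP-D3(BJ)/def2-SVP in the gas phase is 15.6 kcal/mol above the complex of the two partners, with C2-C6 at 2.24 Å (bond order 0.26), O3-C7 at 2.46 Å (0.15).

Where does the transition state lie? The transition state lies at 34% of the stretch of the path in which the bonds change. How high is that pass? The calculation finds a barrier in electronic energy above the complex of the two partners at B3LYP-D3(BJ)/def2-SVP in the gas phase that comes to 16.5 kcal/mol. Beside it stands a barrier in electronic energy above the complex of the two partners at ωB97M-V/def2-TZVP//B3LYP-D3(BJ)/def2-SVP in the gas phase that comes to 23.6 kcal/mol.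

Do the two new bonds form together or one after the other? Along the path C2-C6 changes before O3-C7. Where along the stretch does each of the two new bonds reach its midpoint? C2-C6 is half changed at 40% of the stretch of the path in which the bonds change, and O3-C7 is half changed at 59% of that stretch.

Back to the pair O3 and C7, with C2 and C6 beside it. At 97% of the stretch of the path in which the bonds change the electronic energy at B3LYP-D3(BJ)/def2-SVP in the gas phase is 38.5 kcal/mol below the complex of the two partners, with C2-C6 at 1.55 Å (bond order 0.99), O3-C7 at 1.50 Å (0.94). Here at 97% of that stretch the path is not yet at its end: the energy there lies 21.0 kcal/mol above the minimum at the product end of the path. For the step, the calculation gives a reaction energy of -59.5 kcal/mol in electronic energy between the minima at the two ends of the path at B3LYP-D3(BJ)/def2-SVP in the gas phase. A basis as small as def2-SVP describes oxidised sulfur poorly. This step's reaction energy is better taken from ωB97M-V/def2-TZVP, which on the same geometries gives -50.4 kcal/mol.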